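`CC[C:9]#[N+:7][N-:2]C.CC(C)[C:1]#[CH:3]>>CC[c:9]1[n:7][n:2](C)[cH:3][c:1]1C(C)C`

`CC[C:9]#[N+:7][N-:2]C.O=[N+]([O-])c1ccc([C:1]#[CH:3])cc1>>CC[c:9]1[n:7][n:2](C)[cH:3][c:1]1-c1ccc([N+](=O)[O-])cc1`

The pair shown is made of two reactions of a single class: each time, from left to right as drawn, a 1,3-dipolar cycloaddition of a nitrile imine to an alkyne.

The single change between the two structures is one group on C1: the isopropyl member has an isopropyl group there, the 4-nitrophenyl member a 4-nitrophenyl group. On the left-hand side of each member stand two separate molecules. One is the nitrile imine, common to both members: C9 carries an ethyl group and is triply bonded to N7, N7 is bonded to N2, and N2 carries a methyl group; N7 bears a formal positive charge and N2 a formal negative charge. The other is a terminal alkyne, with a triple bond between C1 and C3 and a hydrogen on C3. On the right-hand side of each member stands one molecule, built on a five-membered ring. In both members that side has two bonds absent from the left-hand side, C9-C1 and N2-C3, and the ring runs through C9, N7, N2, C3 and C1. Neither triple bond remains on the right-hand side: the atom pairs C9-N7 and C1-C3 are ring neighbours there, and N7 and N2 carry no formal charge. The changed group is attached directly to C1 on both sides, an atom whose bonds change; on the right-hand side it stands next to C9 and C3. In the isopropyl member C1 is bonded to the carbon that carries the two methyl groups. In the 4-nitrophenyl member C1 is bonded to one carbon of the benzene ring, and the nitro group stands on the ring carbon opposite, away from the atoms whose bonds change.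

The same structures, optimised at B3LYP-D3(BJ)/def2-SVP, are used for both kinds of energy, and the harmonic frequencies come from that level; the reaction energies compared come from the single level B3LYP-D3(BJ)/def2-SVP, for the gas phase; lower means further towards the negative; at 1.0 kcal/mol or less apart, two reaction energies are too close to call; either member's reaction energy is a difference between the separate, relaxed molecules of the two sides: right-hand side less left-hand side; each free energy is that of ideal gases at 1 atm and 298.15 K; a product that is one molecule has less free motion than the two reactants had, and only the free energy counts that loss of entropy.

In electronic energy the reaction energy of the isopropyl member is -109.8 kcal/mol and that of the 4-nitrophenyl member -112.2 kcal/mol: the 4-nitrophenyl member is lower in reaction energy by 2.4 kcal/mol.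

In free energy, -90.0 kcal/mol is computed as the reaction energy of the isopropyl member, -92.2 kcal/mol as that of the 4-nitrophenyl member; the two differ by 2.2 kcal/mol, with the 4-nitrophenyl member the lower.

On paper, the 4-nitrophenyl member's reaction forwards and the isopropyl member's backwards add up to an exchange, whose energy is the 4-nitrophenyl member's reaction energy less the isopropyl member's.

On going from electronic energy to free energy the reaction energy of the isopropyl member shifts by +19.8 kcal/mol, the one of the 4-nitrophenyl member by +20.0 kcal/mol; the difference was -2.4 kcal/mol and becomes -2.2 kcal/mol: a change of 0.2 kcal/mol.

For this class the count runs over 190 pairs, which draw on 199 reactions: one reaction energy shifts by 19.4 kcal/mol and a pair's difference by 0.5 kcal/mol (median sizes); in eight pairs out of ten the difference changes by 1.0 kcal/mol at most; ranking is possible in electronic energy for 136 pairs: in free energy the ranking comes out the same in 130, opposite in 1, too close to call in 5; this pair was itself counted for the class.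

For one more pair from the class, no correction is applied: the difference in electronic energy is taken over in free energy, and eight times out of ten that misses by 1.0 kcal/mol or less; the ranking is kept in 130 of 136 ranked pairs; for a single reaction energy the median shift is 19.4 kcal/mol: at least twice a difference's 0.5 kcal/mol; the 1.0 kcal/mol reflects how the differences scatter, not how accurate the harmonic treatment is.

This pair: a change of 0.2 kcal/mol in the difference, within the 1.0 kcal/mol that covers eight pairs in ten; the 4-nitrophenyl member stays the lower member, in electronic energy and in free energy.

How often such an estimate holds was counted on some computed cases of the class; for further cases it may hold less often.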